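`CSC1=[CH:5][C@@H:2]2[N:4]=[N:8][C@@:9]1(C)[N:6]=[N:3]2`

C9-N6 and N3-C2 are the bonds to look at in this drawing: `CSC1=[CH:5][C@@H:2]2[N:4]=[N:8][C@@:9]1(C)[N:6]=[N:3]2>>CSc1[c:9](C)[n:8][n:4][cH:2][cH:5]1.[N:3]#[N:6]`. The step drawn here, read from left to right, is a retro-Diels-Alder loss of dinitrogen from the bicyclic adduct of an azine and an alkyne. C9-N6 and N3-C2 both break, and no bond forms between atoms that were apart in the adduct. The reactant is a bicycle with two bridgehead carbons, C2 and C9, joined by three bridges of two atoms each. One bridge runs from C2 through N3 and N6 to C9, with a double bond between the two nitrogens. Another runs from C2 through N4 and N8 to C9, also with a nitrogen-nitrogen double bond. The carbon bridge runs from C2 through C5 to the ring carbon that carries the methylsulfanyl group and on to C9, with a double bond between those two carbons. C2 and C5 each carry a hydrogen, and C9 carries a methyl group. Cutting C9-N6 and N3-C2 frees the bridge of N3 and N6 as dinitrogen, `[N:3]#[N:6]`, in which N6-N3 is a triple bond. The other two bridges and the bridgeheads make up one six-membered ring, the pyridazine `CSc1[cH:5][cH:2][n:4][n:8][c:9]1C`. In that ring C9-N8, C2-N4 and C2-C5 gain double-bond character, and N4-N8 drops from a double bond to a ring bond. C2 now bears N4, C5 and its hydrogen; C9 bears N8, its methyl group and the sulfur-bearing carbon. The two barriers told here count from the reactant at its lowest located minimum; in this class one molecule passes through the saddle point; all at B3LYP-D3(BJ)/def2-SVP, geometries and harmonic frequencies too, as an ideal gas at 298.15 K and 1 atm. Three terms lead from the electronic barrier to the free energy of activation: zero-point energy, thermal enthalpy, and minus the temperature times the entropy, each as a change. In electronic energy the barrier is 1.0 kcal/mol, in free energy 0.3 kcal/mol: this step's correction comes to -0.7 kcal/mol. Among 53 steps of this class the correction runs from -1.0 kcal/mol to -0.7 kcal/mol in four cases of five, with -0.8 kcal/mol as its median; the step told here lies at the upper end of that range. Take 0.8 kcal/mol off a further step's electronic barrier to estimate its barrier in free energy; of the class's counted steps at least four in five lay within the margin, 0.2 kcal/mol. For this step the median correction gives 0.2 kcal/mol, the computed barrier 0.3 kcal/mol: a gap of 0.1 kcal/mol, inside the margin.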